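`CC#C[C@@H]1[NH:9][CH2:6]1`

N9-H6 has to form and C6-H6 has to break in the step `CC#C[C@@H]1[NH:9][CH2:6]1>>CC#C[C@@H]1[NH2+:9][CH-:6]1`: what does this step do to the aziridine drawn on its left, and what does its barrier come to in two kinds of calculation, among the steps classed with it?

The steps classed with this one are steps that start from one molecule, taken from two public data sets and computed anew; they share one pattern of bonds with it: a hydrogen-nitrogen bond forms and a carbon-hydrogen bond breaks. In the steps of one class the same bonds change and the same ones share an atom; the members have at most 9 non-hydrogen atoms.

The reactant is an aziridine, a three-membered ring built from N9, C6 and one unlabelled carbon. N9 carries one hydrogen and has the two ring carbons as its other neighbours. C6 is a ring methylene carbon: it carries H6 and one further hydrogen, and it is bonded directly to N9. The unlabelled ring carbon is bonded to both reacting atoms; it is a stereocentre, and it carries one hydrogen and a propynyl group, a carbon-carbon triple bond with a methyl group at its other end. One molecule is all the step involves, and the atom that changes partners is H6, which passes between two ring neighbours. In the product, N9 bears two hydrogens, the former H6 among them, and a formal positive charge, while C6 bears a single hydrogen and a formal negative charge. The two formal charges stand on bonded atoms and cancel, leaving a neutral molecule.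

Gas phase, electronic energies, barriers from the minimum at the reactant end of the path; the geometries come from B3LYP-D3(BJ)/def2-SVP. Between M06-2X/def2-TZVP and ωB97M-V/def2-TZVP this step's barrier moves by -3.1 kcal/mol: from 79.4 kcal/mol to 76.3 kcal/mol. For that change the class's median is -1.2 kcal/mol over 223 steps computed alike; eight of ten lie between -2.5 kcal/mol and 0.0 kcal/mol; this step lies under the lower end of that span. The class's median move, -1.2 kcal/mol, is smaller than the allowance, so it is the allowance that counts; the barrier at ωB97M-V/def2-TZVP of a next step computed alike is estimated by its barrier at M06-2X/def2-TZVP with the class's median added, give or take 1.3 kcal/mol: eight of ten or more of the counted steps lay inside. With nothing added this step's barriers at M06-2X/def2-TZVP and at ωB97M-V/def2-TZVP lie 3.1 kcal/mol apart; with the median added the sum reads 78.2 kcal/mol and misses by 1.9 kcal/mol: outside the allowance. This step is one of the 223 steps counted.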